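`C[C:6]#[CH:2].Fc1c(F)c(F)c([S:8][OH:7])c(F)c1F`

Study notes on one step, for later. On the left stand two partners. In the alkyne, C6 carries the methyl group and is triple-bonded to C2, and C2 is the terminal carbon with a hydrogen of its own. In the other partner, S8 carries a pentafluorophenyl ring and O7, and O7 carries H7. The ring has five fluorines and is bonded to S8 through one ring carbon. On the left, neither C2 nor C6 is bonded to S8 or O7.

The reaction as drawn: `C[C:6]#[CH:2].Fc1c(F)c(F)c([S:8][OH:7])c(F)c1F>>C[C:6](=[CH2:2])[S@:8](c1c(F)c(F)c(F)c(F)c1F)=[O:7]`. As drawn, from left to right, this step is a syn addition of a sulfenic acid to an alkyne over five centres, giving the vinyl sulfoxide.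

Reading the right side against the left: C2 now holds the former H7 besides its own hydrogen, C6 holds S8 besides the methyl group, and O7 has lost H7. S8 keeps O7 and the ring. On the right, C2 is a methylene end, and S8 is drawn as a stereocentre. C2-H7 forms, C6-S8 forms, O7-H7 breaks: two bonds form, one breaks. C2-C6 is drawn triple on the left and double on the right, and S8-O7 is drawn single on the left and double on the right. The atoms named in these changes are C2, C6, S8, O7 and H7.

Open at this stage: how high the barrier is and where the transition state lies on the path. Conventions for all that comes next: the level is B3LYP-D3(BJ)/def2-SVP in the gas phase, the energies are given in electronic energy and a barrier is counted from the complex of the two partners, unless something else is named. The charges are IAO charges and the bond orders are of Wiberg's kind, in the IAO basis.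

Along the path the atoms to watch are H7, with its links to O7 and C2, and the pair C6 and S8. 26% of the way along the stretch of the path in which the bonds change, the electronic energy at B3LYP-D3(BJ)/def2-SVP in the gas phase lies 14.5 kcal/mol above the complex of the two partners; C2-H7 measures 1.67 Å (bond order 0.15), C6-S8 measures 2.57 Å (0.14), O7-H7 measures 1.02 Å (0.70).

Where does the transition state lie? The transition state lies at 43% of the stretch of the path in which the bonds change. How far have the three changing bonds come at that saddle point? At the transition state the three forming and breaking bonds stand, on average, at 42% of their change in bond order; under 40% counts as early and over 60% as late, so it is central; the per cent of the stretch measures something else, the place on the way. O7-H7 and C2-H7 are about equally far along at the transition state.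

How high is the barrier at this saddle point? The calculation gives a barrier that comes to 19.5 kcal/mol in electronic energy above the complex of the two partners at B3LYP-D3(BJ)/def2-SVP in the gas phase. Next to that stands a barrier that comes to 23.8 kcal/mol in electronic energy above the complex of the two partners at ωB97M-V/def2-TZVP//B3LYP-D3(BJ)/def2-SVP in the gas phase. Along the path the bonds change in one stage.

Back to H7 and to the pair C6 and S8: 72% of the way along the stretch of the path in which the bonds change, the electronic energy at B3LYP-D3(BJ)/def2-SVP in the gas phase lies 5.5 kcal/mol above the complex of the two partners; C2-H7 measures 1.12 Å (bond order 0.83), C6-S8 measures 2.25 Å (0.61), O7-H7 measures 1.75 Å (0.09). From the point at 72% of that stretch the energy has 18.0 kcal/mol yet to fall to the minimum at the product end of the path. The calculation puts the step at a -12.5 kcal/mol reaction energy in electronic energy between the minima at the two ends of the path at B3LYP-D3(BJ)/def2-SVP in the gas phase.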